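Let us open on the frontier orbitals of two molecules: partner A is `[CH:1]#[C:3]C(C)(C)c1cccnc1`, which bears C1 and C3, and partner B is `C[S:8][OH:4]`, which bears O4, H4 and S8. As you go through the energies, read every energy as electronic energy at ωB97M-V/def2-TZVP on geometries from B3LYP-D3(BJ)/def2-SVP in the gas phase unless the sentence names something else, and every barrier as measured from the separated molecules. Partner A brings the HOMO of partner A at -6.8 eV at B3LYP-D3(BJ)/def2-SVP and the LUMO of partner A at -0.9 eV at B3LYP-D3(BJ)/def2-SVP. Partner B brings the HOMO of partner B at -6.1 eV at B3LYP-D3(BJ)/def2-SVP and the LUMO of partner B at -0.1 eV at B3LYP-D3(BJ)/def2-SVP. Which pair of orbitals lies closer? Set them across: the gap from the HOMO of partner A to the LUMO of partner B at B3LYP-D3(BJ)/def2-SVP, 6.7 eV, is larger than the gap from the HOMO of partner B to the LUMO of partner A at B3LYP-D3(BJ)/def2-SVP, 5.2 eV.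

Now look at the reaction as drawn: `CC(C)(c1cccnc1)[C:3]#[CH:1].C[S:8][OH:4]>>CC(C)(c1cccnc1)/[CH:3]=[CH:1]/[S@@:8](C)=[O:4]`. As drawn, from left to right, this step is a syn addition of a sulfenic acid to an alkyne over five centres, giving the vinyl sulfoxide.

What must change? You can read it off the drawing. H4 has to move from O4 to C3, and S8 has to bond to C1. So C3-H4 and C1-S8 form, and O4-H4 breaks. C3-C1 is drawn triple on the left and double on the right, and O4-S8 goes from single to double. Look at the neighbours too: C3 carries a carbon with two methyl groups and a pyridine ring, C1 carries a hydrogen, and S8 carries a methyl group. Do the bonds change in one stage or in more? How far has each come at the saddle point? How high is the climb?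

Take the geometry next. The optimised saddle point has C3-H4 at 1.46 Å and C1-S8 at 2.35 Å and O4-H4 at 1.15 Å at the transition state. For scale, take an O4-H4 distance of 0.97 Å at the reactant end of the path, then a C3-H4 distance of 1.10 Å at the product end of the path and a C1-S8 distance of 1.81 Å.

How far has each bond come? For this, the bond orders are of Wiberg's kind, in the IAO basis and the charges are IAO charges, at B3LYP-D3(BJ)/def2-SVP. C3-H4 has covered 36% of the way to its product bond order at the transition state, and O4-H4 has covered 37% of the way to its product bond order. C1-S8 has covered 47% of the way to its product bond order. And the path as a whole? Along the path O4-H4 and C3-H4 change together, and along the path the bonds change in one stage. Where does the saddle point lie? The three forming and breaking bonds have made 40% of their change in bond order on average at the transition state, and the saddle point is early.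

Which partner gives electrons? Partner B has given up 0.18 e of charge at the transition state, and partner A has taken up 0.18 e of charge at the transition state. On sulfur you see a charge of 0.31 e on S8 at the reactant end of the path beside a charge of 0.64 e on S8 at the transition state.

What does it cost to bend each partner into shape? In the calculation, the electronic distortion energy of partner A at B3LYP-D3(BJ)/def2-SVP in the gas phase, 18.7 kcal/mol, and that of partner B, 18.1 kcal/mol, are about the same. Against that stands an electronic interaction energy of -28.3 kcal/mol between the two distorted partners at the transition state at B3LYP-D3(BJ)/def2-SVP in the gas phase.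

So how high is the climb? The calculation puts it at a 14.5 kcal/mol barrier above the separated molecules, in electronic energy at ωB97M-V/def2-TZVP//B3LYP-D3(BJ)/def2-SVP in the gas phase. And where does the step end? It closes with a reaction energy between the separate, relaxed molecules of the two sides, in electronic energy at ωB97M-V/def2-TZVP//B3LYP-D3(BJ)/def2-SVP in the gas phase that comes to -31.7 kcal/mol.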